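`C[C:1]([O:6][CH2:3][C:8](OC(F)(F)F)=[CH2:4])=[S:7]`

The ring of atoms in which the bonds change runs through C1, O6, C3, C8, C4 and S7 of the reaction `C[C:1]([O:6][CH2:3][C:8](OC(F)(F)F)=[CH2:4])=[S:7]>>C[C:1](=[O:6])[S:7][CH2:4][C:8](OC(F)(F)F)=[CH2:3]`. At the saddle point these six atoms form a chair; in the reactant they make an open chain, with S7 and C4 unbonded at its two ends. The reactant has a central carbon, C1, that carries a methyl group, is double bonded to the sulfur S7 and is single bonded to the oxygen O6. From O6 the chain passes to the methylene carbon C3 and on to C8, which bears a trifluoromethoxy group, attached through its oxygen, and is double bonded to the terminal methylene carbon C4. In the step drawn, S7-C4 forms, joining the sulfur to that methylene end, and O6-C3 breaks, parting the oxygen from the allyl unit. At the central carbon, C1-O6 rises to a double bond and S7-C1 drops to a single bond, leaving C1 as a carbonyl carbon that bears the sulfur. In the allyl unit, C3-C8 rises to a double bond and C8-C4 drops to a single bond, leaving C3 as the new terminal methylene carbon. A card (the numbers of one class's reactions, counted together) of this reaction's class rests on 34 reactions that we have computed ourselves; each is, as drawn, a [3,3] rearrangement of an O-allylic thiono compound to the S-allylic thiolo compound, drawn as one step; they all start from an O-allyl thionoacetate with a group on the middle carbon of the allyl part; of each the card counts the path that passes through a chair-shaped saddle point. Measured from the minimum at the reactant end of the path, every barrier here is an electronic energy at ωB97M-V/def2-TZVP//B3LYP-D3(BJ)/def2-SVP in the gas phase. The card's median barrier is 33.3 kcal/mol, and eight of ten of its barriers lie between 32.5 kcal/mol and 35.9 kcal/mol. Estimating each member by the median of all the others gives a mean absolute error of 1.5 kcal/mol, and 76% of the members come out within two kcal/mol. This reaction's own estimate, made without it, is 33.2 kcal/mol. The barrier that the calculation finds for this reaction is 36.8 kcal/mol. That lies over the upper end of the span of the card's middle eight tenths. The estimate came out 3.6 kcal/mol too low, a miss larger than the card's mean error of 1.5 kcal/mol. At the saddle point, eight of ten of the card's reactions show S7-C4 at 2.55 Å to 2.63 Å; estimate 2.59 Å, calculation 2.54 Å; eight of ten of the card's reactions show O6-C3 at 1.88 Å to 1.91 Å; estimate 1.89 Å, calculation 1.87 Å.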